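`C[C:2](c1ccoc1)=[O+:7][BH3-:5]`

On the carbonyl carbon C2 sit a methyl group and a furan ring, and on the carbonyl oxygen O7 sits the boron atom B5 with its three hydrogens. The step as drawn is `C[C:2](c1ccoc1)=[O+:7][BH3-:5]>>C[C@H:2](c1ccoc1)[O:7][BH2:5]`. The step drawn here, read from left to right, is a hydride shift from boron to carbon in the Lewis adduct of a borane and a carbonyl compound. The carbonyl compound is a methyl ketone. Its furan ring has five ring atoms, four carbons and one oxygen, and it is joined to C2 through a ring carbon that has no bond to the ring oxygen. That ring oxygen is a separate atom from O7 and carries no label.

In the reactant `[BH3-:5][O+:7]=[C:2](C)c1ccoc1`, C2 has three neighbours: the methyl carbon, the ring carbon and O7. The C2-O7 bond is drawn as a double bond. O7 has two neighbours, C2 and B5, and is drawn with a formal plus charge. B5 has four neighbours, O7 and three hydrogens, and is drawn with a formal minus charge. One of those hydrogens is called H5 here, and the other two stay on B5 through the step. The atoms C2, O7, B5 and H5 form a chain in that order, with C2 at one end and H5 at the other.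

The B5-H5 bond breaks and the H5-C2 bond forms, joining the two ends of that chain. C2-O7 drops to a single bond. B5-O7 is drawn as a single bond on both sides of the arrow. The methyl group and the furan ring keep all their bonds.

The product is `[BH2:5][O:7][C@H:2](C)c1ccoc1`. Its new bond is H5-C2, and C2 now bears four different groups: methyl, the furan ring, the former H5 and O7. B5 now bears two hydrogens and O7, and every atom is drawn neutral.

In this class one molecule passes through the saddle point; level, geometries and harmonic frequencies: B3LYP-D3(BJ)/def2-SVP, gas phase; both barriers count from the reactant at its lowest located minimum. The energy that vibrations keep at absolute zero, the zero-point energy, differs between starting point and saddle point: that difference is added. In electronic energy 17.2 kcal/mol, with zero-point energy 16.1 kcal/mol: this reaction's correction comes to -1.1 kcal/mol. Over 177 counted reactions of the class: a median of -0.9 kcal/mol, -1.2 kcal/mol to -0.7 kcal/mol for four in five. Taking 0.9 kcal/mol off the electronic barrier of each of these reactions gave the one with zero-point energy to within 0.3 kcal/mol in at least four cases in five: the margin to keep. 17.2 kcal/mol less 0.9 kcal/mol leaves 16.3 kcal/mol; computed: 16.1 kcal/mol; the gap, 0.2 kcal/mol, lies inside the margin.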